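Note to self: what does this step cost, and what does its saddle point look like?

`CNS(=O)(c1c(cc(c(-c2no[c:5]([nH:2]2)=[O:1])c1)NCc1occc1)Cl)=O.C[OH:7]>>c1(Cl)cc(c(cc1S(=O)(=O)NC)-c1[n:2][c:5](on1)[OH:1])NCc1occc1.C[OH:7]`

The drawing shows a proton shift from a nitrogen to the oxygen of the carbonyl group beside it, with methanol carrying the proton.

Reading the drawing: O1-H7 and H2-O7 form, N2-H2 and H7-O7 break. So H2 leaves N2 for the methanol oxygen O7, and H7 leaves O7 for O1. The methanol on the right carries H2 in place of H7. In the substrate, the five-membered ring holds two nitrogens, one oxygen and two carbons. C5 carries O1 as its carbonyl oxygen and is bonded to N2, so the site that gives up a hydrogen and the site that takes one are separated by C5 alone. The other ring carbon next to N2 bears the benzene ring, which also has the chlorine, the sulfonamide group and an amino group with a furan-bearing methylene. In the product, O1 carries the former H7 and C5-O1 becomes a single bond.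

Open points: at the transition state, is H2 nearer to N2 or to O7? Where is H7 between O7 and O1? Which of the two hydrogens has come further? What happens around C5?

Reference values for the breaking bonds are an N2-H2 distance of 1.02 Å at the start of the path and an H7-O7 distance of 0.97 Å at the reactant end of the path. For comparison, the new bonds come to an O1-H7 distance of 1.00 Å at the product end and an H2-O7 distance of 0.97 Å at the path's end.

Now H2: the optimised structure shows N2-H2 measuring 1.41 Å at the saddle point and an H2-O7 distance of 1.12 Å in the transition structure. H7 sits at an H7-O7 distance of 1.06 Å at the saddle point and an O1-H7 distance of 1.48 Å at the transition state.

Note on terms: Wiberg bond orders come from GFN2-xTB. For H2, the computation yields an N2-H2 bond order of 0.28 at the saddle point and an H2-O7 bond order of 0.57. For H7, the computed values are an H7-O7 bond order of 0.65 and an O1-H7 bond order of 0.19. Around C5 there is a C5-N2 bond order of 1.27 and a C5-O1 bond order of 1.44.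

Now the cost: gas-phase free energy (298 K and 1 atm, low modes treated after Grimme) is meant, counted from the two partners' complex. Both geometries and energies were taken from OrbMol v2, which is a neural network potential. The potential was built to copy ωB97M-V with def2-TZVPD. The electronic energies were corrected by a small network trained on similar steps at the potential's target DFT level. How high is the step? The calculation returns a barrier of 13.7 kcal/mol. And where does it come out? Computed for the step is an energy of reaction of 3.4 kcal/mol, from one end of the path to the other, the products staying together as one complex. Just one starting conformer and arrangement of the partners was followed. A hydrogen bond that is not drawn joins a hydrogen on nitrogen that stays on its atom to N2 in the transition structure and at the end. The thermal terms come from the potential without the correction.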